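Notes to self on one change in an imine cycloaddition. Start with the drawing: `CS(=O)(=O)[C:4]([CH:2]=[CH2:7])=[CH2:6].CC/[CH:8]=[N:1]/C>>CC[C@@H:8]1[CH2:7][CH:2]=[C:4](S(C)(=O)=O)[CH2:6][N:1]1C`. The second member is the same reaction with a bromine atom in place of the methylsulfonyl group: `Br[C:4]([CH:2]=[CH2:7])=[CH2:6].CC/[CH:8]=[N:1]/C>>CC[C@H:8]1[CH2:7][CH:2]=[C:4](Br)[CH2:6][N:1]1C`. The varied group sits on C4. C4 forms no new bond itself, but it is joined directly to C6, and C6 is one of the atoms that takes a new bond. The imine partner is common to both members: `CC/[CH:8]=[N:1]/C`. It carries an ethyl group on C8 and a methyl group on N1. C6-N1 forms at one end and C7-C8 forms at the other, so a ring of six atoms closes. C2-C4 rises to a double bond, while C4-C6, C7-C2 and C8-N1 each drop to a single bond. Both paths are exo.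

From the structures alone, one would expect the lone pair on N1 to attack C6. The forecaster reasoned that the barrier would depend mostly on how electrophilic C6 would be. It argued that the methylsulfonyl group would turn C4-C6 into a strongly polarized alkene with a terminus ready to accept the nitrogen. The bromine atom should withdraw only weakly and give density back, and it should leave C6 without much activation. The forecaster concluded that the methylsulfonyl member would have the lower barrier, and it guessed a size for the gap as well.

What follows is electronic energy at ωB97M-V/def2-TZVP on geometries from B3LYP-D3(BJ)/def2-SVP in the gas phase, with each barrier counted from the separated molecules, wherever nothing else is named. The order of the two members: the blind forecast that the methylsulfonyl member would have the lower barrier holds: the barrier in electronic energy above the separated molecules at ωB97M-V/def2-TZVP//B3LYP-D3(BJ)/def2-SVP in the gas phase for the bromo member, 23.5 kcal/mol, is higher than that for the methylsulfonyl member, 12.8 kcal/mol. The blind forecast of 4.0 kcal/mol for the gap by which the methylsulfonyl member would lie below the other, both barriers taken in electronic energy above the separated molecules at ωB97M-V/def2-TZVP//B3LYP-D3(BJ)/def2-SVP in the gas phase, came out 6.7 kcal/mol too small. Stated from one member to the other, the barrier in electronic energy above the separated molecules at ωB97M-V/def2-TZVP//B3LYP-D3(BJ)/def2-SVP in the gas phase of the methylsulfonyl member lies 10.7 kcal/mol below that of the bromo member.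

Now the two transition states, one bond at a time. For everything on the bonds below, bond orders are Wiberg bond orders in the IAO basis, at B3LYP-D3(BJ)/def2-SVP. The transition state is early in both members. The group stands on C4, and C6 is its direct neighbour. The bond to ask about next is C6-N1. At that bond, the share of its change in bond order that C6-N1 has made at the transition state of the bromo member, 50%, and that at the transition state of the methylsulfonyl member, 50%, are about the same. Then the other end of the diene: C7 stands two bonds away from C4, through C2. The bond to look at there is C7-C8. The share of its change in bond order that C7-C8 has made at the transition state of the methylsulfonyl member, 10%, is smaller than that at the transition state of the bromo member, 23%. Member by member, at the transition state of the bromo member, C6-N1 is further along than C7-C8, and at the transition state of the methylsulfonyl member, C6-N1 is further along than C7-C8. The mean share of their change in bond order that the two forming bonds have made at the transition state of the methylsulfonyl member, 30%, is smaller than that at the transition state of the bromo member, 36%. How evenly does the pair of bonds change? The synchronicity at the transition state of the bromo member, 0.63, is larger than that at the transition state of the methylsulfonyl member, 0.33.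

The step ends at the ring products `CC[C@@H]1CC=C(S(C)(=O)=O)CN1C` and `CC[C@H]1CC=C(Br)CN1C`. The reaction energy in electronic energy between the separate, relaxed molecules of the two sides at ωB97M-V/def2-TZVP//B3LYP-D3(BJ)/def2-SVP in the gas phase for the bromo member, -34.1 kcal/mol, is higher than that for the methylsulfonyl member, -36.6 kcal/mol. A second look at the barriers comes from the geometries' own level, where the barrier in electronic energy above the separated molecules at B3LYP-D3(BJ)/def2-SVP in the gas phase for the methylsulfonyl member, 6.7 kcal/mol, is lower than that for the bromo member, 17.6 kcal/mol.

Does the share of its change that C7-C8 has made go along with the barrier here?

In this pair the lower barrier in electronic energy above the separated molecules at ωB97M-V/def2-TZVP//B3LYP-D3(BJ)/def2-SVP in the gas phase goes with the smaller share of its change in bond order that C7-C8 has made at the transition state.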